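Student: What happens, bond by bond, in this step: `O=C(C(F)(F)F)/[CH:4]=[S+:5]/[O-:1].COC(=O)[C:9]#[C:8]C(F)(F)F>>COC(=O)[C:9]1=[C:8](C(F)(F)F)[C@@H:4](C(=O)C(F)(F)F)[S:5][O:1]1`?

Tutor: Begin with the frontier orbitals of the two molecules, and give each a name: partner A is `O=C(/[CH:4]=[S+:5]/[O-:1])C(F)(F)F`, which bears O1, C4 and S5, and partner B is `COC(=O)[C:9]#[C:8]C(F)(F)F`, which bears C8 and C9. Partner A carries the HOMO of partner A at -8.2 eV at B3LYP-D3(BJ)/def2-SVP and the LUMO of partner A at -4.0 eV at B3LYP-D3(BJ)/def2-SVP. Partner B carries the HOMO of partner B at -8.4 eV at B3LYP-D3(BJ)/def2-SVP and the LUMO of partner B at -2.1 eV at B3LYP-D3(BJ)/def2-SVP. Which pairing of a filled with an empty orbital lies closer? Here the gap from the HOMO of partner A to the LUMO of partner B at B3LYP-D3(BJ)/def2-SVP, 6.1 eV, is larger than the gap from the HOMO of partner B to the LUMO of partner A at B3LYP-D3(BJ)/def2-SVP, 4.4 eV.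

Now name the step. As drawn, from left to right, this step is a 1,3-dipolar cycloaddition of a sulfine (a thiocarbonyl oxide) to an alkyne. This sulfine has two forms, and this step starts from the one with the larger group on carbon across from the oxygen; its barrier and reaction energy count from that form alone.

Read the drawing next. C4 bears a hydrogen and the trifluoroacetyl group, and it is doubly bonded to S5, which carries O1. On the alkyne, C8 bears the trifluoromethyl group and C9 bears the ester group. Two bonds form, C4-C8 and O1-C9. C4-S5 drops to a single bond, and the triple bond between C8 and C9 becomes a double bond. The product holds a ring of five atoms: C4, S5, O1, C9 and C8.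

Before we measure how far each bond has changed, one convention: the bond orders are of Wiberg's kind, in the IAO basis and the charges are IAO charges, at B3LYP-D3(BJ)/def2-SVP. How long are the two new bonds at the saddle point? The optimised structure has lengths of 2.18 Å for C4-C8 and 2.16 Å for O1-C9 at the transition state. How far has each come? The structure shows C4-C8 with a bond order of 0.36 and O1-C9 with a bond order of 0.28. The bonds already in place show C4-S5 with a bond order of 1.30, S5-O1 with a bond order of 1.22 and C8-C9 with a bond order of 2.38. On average the two forming bonds stand at 30% of their change in bond order, and the forming bonds show a synchronicity of 0.82 at the transition state.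

Where does this point lie between the two ends? In the calculation, the saddle point is early. How many stages does the path have? Here the path has a single stage. How much charge has passed from one partner to the other at the saddle point? The calculation finds a net charge of 0.01 e on partner A at the transition state and a net charge of -0.01 e on partner B at the transition state.

How high is the climb, then? For what comes next, energies are given in free energy (low modes after Grimme, 1 atm) at ωB97M-V/def2-TZVP//B3LYP-D3(BJ)/def2-SVP in the gas phase and a barrier is counted from the separated molecules, unless something else is named. The calculation gives a barrier of 35.6 kcal/mol above the separated molecules, in free energy (low modes after Grimme, 1 atm) at ωB97M-V/def2-TZVP//B3LYP-D3(BJ)/def2-SVP in the gas phase. And where does the step end? The computed path closes with a reaction energy that comes to -37.4 kcal/mol between the separate, relaxed molecules of the two sides, in free energy (low modes after Grimme, 1 atm) at ωB97M-V/def2-TZVP//B3LYP-D3(BJ)/def2-SVP in the gas phase.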